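`C[N+:2](=[CH2:8])[N-:9]C(=O)C(F)(F)F.COC[CH:7]=[CH2:6]`

Start with the drawing. N2 carries a methyl group and a positive charge, and it is double-bonded to C8, a methylene end. N9, next to it, carries a negative charge and the trifluoroacetyl group. On the alkene, C6 is the methylene end and C7 carries the methoxymethyl group. Written out, the reaction is `C[N+:2](=[CH2:8])[N-:9]C(=O)C(F)(F)F.COC[CH:7]=[CH2:6]>>COC[C@@H:7]1[CH2:8][N:2](C)[N:9](C(=O)C(F)(F)F)[CH2:6]1`.

As drawn, from left to right, this step is a 1,3-dipolar cycloaddition of an azomethine imine to an alkene.

C8-C7 and N9-C6 are the two bonds that form, while C8-N2 drops to a single bond and C7-C6 drops to a single bond. The product `COC[C@@H:7]1[CH2:8][N:2](C)[N:9](C(=O)C(F)(F)F)[CH2:6]1` holds a ring of five atoms: C7, C8, N2, N9 and C6.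

The saddle point, which has the exo shape with methoxymethyl as the reference group, and the minima on both sides were optimised at B3LYP-D3(BJ)/def2-SVP. Every other level here is a single point on those geometries. Before planning anything around this step, I want two answers. How high is the barrier, and how much does that number differ from level to level?

For the opening numbers, what follows is electronic energy at B3LYP-D3(BJ)/def2-SVP in the gas phase, with each barrier counted from the separated molecules, wherever nothing else is named. The calculation gives a barrier that comes to 5.0 kcal/mol above the separated molecules, in electronic energy at B3LYP-D3(BJ)/def2-SVP in the gas phase. For the step as a whole it gives a reaction energy of -46.8 kcal/mol between the separate, relaxed molecules of the two sides, in electronic energy at B3LYP-D3(BJ)/def2-SVP in the gas phase.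

Now keep the basis set and take B3LYP/def2-SVP. This level has a barrier that comes to 14.1 kcal/mol above the separated molecules, in electronic energy at B3LYP/def2-SVP//B3LYP-D3(BJ)/def2-SVP in the gas phase, and the step comes with a reaction energy of -37.5 kcal/mol between the separate, relaxed molecules of the two sides, in electronic energy at B3LYP/def2-SVP//B3LYP-D3(BJ)/def2-SVP in the gas phase. In electronic energy in the gas phase, the change from B3LYP-D3(BJ)/def2-SVP to B3LYP/def2-SVP//B3LYP-D3(BJ)/def2-SVP raises the barrier, counted from the separated molecules, by 9.1 kcal/mol.

What happens with a change of basis set alone? The single point at B3LYP-D3(BJ)/6-31G(d) yields a barrier that comes to 3.8 kcal/mol above the separated molecules, in electronic energy at B3LYP-D3(BJ)/6-31G(d)//B3LYP-D3(BJ)/def2-SVP in the gas phase. The same single points give a reaction energy of -46.9 kcal/mol between the separate, relaxed molecules of the two sides, in electronic energy at B3LYP-D3(BJ)/6-31G(d)//B3LYP-D3(BJ)/def2-SVP in the gas phase. In electronic energy in the gas phase, the change from B3LYP-D3(BJ)/def2-SVP to B3LYP-D3(BJ)/6-31G(d)//B3LYP-D3(BJ)/def2-SVP lowers the barrier, counted from the separated molecules, by 1.2 kcal/mol.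

Two levels remain, each with another functional and another basis set. The next calculation gives a barrier that comes to 9.3 kcal/mol above the separated molecules, in electronic energy at M06-2X/6-311+G(d,p)//B3LYP-D3(BJ)/def2-SVP in the gas phase, and for the step as a whole a reaction energy of -47.4 kcal/mol between the separate, relaxed molecules of the two sides, in electronic energy at M06-2X/6-311+G(d,p)//B3LYP-D3(BJ)/def2-SVP in the gas phase. In electronic energy in the gas phase, the change from B3LYP-D3(BJ)/def2-SVP to M06-2X/6-311+G(d,p)//B3LYP-D3(BJ)/def2-SVP raises the barrier, counted from the separated molecules, by 4.3 kcal/mol.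

The last one gives a barrier that comes to 11.6 kcal/mol above the separated molecules, in electronic energy at ωB97X-D/def2-TZVP//B3LYP-D3(BJ)/def2-SVP in the gas phase, alongside a reaction energy of -46.0 kcal/mol between the separate, relaxed molecules of the two sides, in electronic energy at ωB97X-D/def2-TZVP//B3LYP-D3(BJ)/def2-SVP in the gas phase. In electronic energy in the gas phase, the change from B3LYP-D3(BJ)/def2-SVP to ωB97X-D/def2-TZVP//B3LYP-D3(BJ)/def2-SVP raises the barrier, counted from the separated molecules, by 6.6 kcal/mol.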